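Which bonds change when a carbonyl oxide meets an amine in this step, and what does the calculation give for the step as a whole? The step is drawn as `C1C[C:5](=[O+:6][O-:2])C1.Fc1ccc(C[NH2:3])cc1>>Fc1ccc(C[NH:3][C:5]2([O:6][OH:2])CCC2)cc1`. On the left, C5 is a ring carbon doubly bonded to O6; O6 carries a formal plus charge and is bonded to O2, which carries a formal minus charge. The ring in `[O-][O+]=C1CCC1` has four carbons. The other molecule, `[NH2:3]Cc1ccc(F)cc1`, has its nitrogen N3 on a methylene group attached to a benzene ring, with fluorine para to that methylene; N3 carries two hydrogens, one of them H3. As drawn, from left to right, this step is an addition of an N-H bond across a carbonyl oxide.

The product `[OH:2][O:6][C:5]1([NH:3]Cc2ccc(F)cc2)CCC1` is a single neutral molecule in which C5 bears both a nitrogen and an oxygen substituent. Two bonds are new: C5-N3 joins the amine nitrogen to the carbon of the carbonyl oxide, and O2-H3 gives the terminal oxygen a hydrogen. N3-H3 is lost, which leaves N3 with one hydrogen, as the nitrogen of a secondary amine. C5-O6 drops to a single bond. O6 and O2 now make up a hydroperoxide group on C5, with O2 as its hydroxyl end. The formal charges on O6 and O2 are gone on the product side.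

Each reaction energy is the difference between the separate, relaxed molecules of the two sides: what the product side has, less what the reactant side has; in this class two molecules become one; energies, geometries and harmonic frequencies alike come from B3LYP-D3(BJ)/def2-SVP, gas phase; ideal gases, 1 atm for each species, 298.15 K: so the free energies are defined; the entropy term is the step's change of entropy times minus the temperature, and entropy that is lost gives that term a plus sign. A correction of +16.9 kcal/mol leads from this step's reaction energy of -51.1 kcal/mol in electronic energy to -34.2 kcal/mol in free energy. The entropy term alone comes to +13.8 kcal/mol: the product is one molecule where two moved and turned freely, and that motion is now vibration; zero-point energy and thermal enthalpy account for the other +3.1 kcal/mol of the correction. Over 30,148 computed steps of every class in which two molecules become one (up to 28 non-hydrogen atoms), the median correction is +18.1 kcal/mol, four in five from +16.0 kcal/mol to +19.8 kcal/mol; for a step whose class is not counted, that gives the rule by the count of molecules: electronic reaction energy plus 18.1 kcal/mol, margin 2.1 kcal/mol. That count is mostly of cycloadditions, though, and a whole class of any kind can lie outside its margin, often at about 15 kcal/mol. The 41 steps counted for this class have their median correction at +15.8 kcal/mol, and four in five of the corrections lie between +13.9 kcal/mol and +17.2 kcal/mol; this step lies inside that range. The reaction energy in free energy of a further step of this class is estimated as its electronic reaction energy plus 15.8 kcal/mol, the margin being 1.9 kcal/mol, which is that range's greatest distance from the median and holds at least four in five of the counted corrections; such a margin covers the correction alone and says nothing of how accurate either reaction energy is. Worked on this step, the rule by the count of molecules gives -33.0 kcal/mol; the calculation has -34.2 kcal/mol; the two lie 1.2 kcal/mol apart, inside the count's margin of 2.1 kcal/mol. With the class known, -51.1 kcal/mol plus 15.8 kcal/mol comes to -35.3 kcal/mol, which leaves 1.1 kcal/mol to the computed -34.2 kcal/mol, inside the class's margin of 1.9 kcal/mol; the nearer estimate is the class's.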